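What exactly changes at each atom when these two molecules combine?

Take the groups on the reacting carbons from the drawing: `[N-:4]=[N+:5]=[O:9].CN(C)C(=O)[C:8]1=[CH:7]CCCC1>>CN(C)C(=O)[C@@:8]12CCCC[C@@H:7]1[N:4]=[N:5][O:9]2`. The step drawn here, read from left to right, is a 1,3-dipolar cycloaddition of nitrous oxide to an alkene.

On the alkene side, `CN(C)C(=O)[C:8]1=[CH:7]CCCC1` is a six-membered ring of carbons with one double bond, between C8 and C7. C8 carries the dimethylamide group, bound through its carbonyl carbon, and a ring methylene; C7 carries one hydrogen and a ring methylene. The partner, `[N-:4]=[N+:5]=[O:9]`, is a chain of three atoms: N4 at one end with a formal negative charge, N5 in the centre with a formal positive charge, and O9 at the other end, with double bonds drawn along the chain. The product, `CN(C)C(=O)[C@@:8]12CCCC[C@@H:7]1[N:4]=[N:5][O:9]2`, is bicyclic: a five-membered ring of C8, C7, N4, N5 and O9 shares the C8-C7 edge with the six-membered ring of carbons. O9-C8 forms at the carbon that holds the dimethylamide group, and N4-C7 forms at the carbon that holds the hydrogen. C8-C7 drops to a single bond, and O9-N5 drops to a single bond. The formal charges of the chain are absent from the product, and C8 and C7 are drawn there as stereocentres.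

The two levels differ in how the energy is computed, not in the structures: the geometries are those of B3LYP-D3(BJ)/def2-SVP; the energies are electronic, in the gas phase; each reaction energy is taken between the separate, relaxed molecules of the two sides. For this step the calculation gives a reaction energy of -7.6 kcal/mol at B3LYP-D3(BJ)/def2-SVP and of -11.3 kcal/mol at ωB97M-V/def2-TZVP; the shift is -3.7 kcal/mol. Among the 284 steps counted for this class, the same change of level shifts the reaction energy by -4.8 kcal/mol in the median, by -6.0 kcal/mol to -3.9 kcal/mol in eight of ten; not among those counted, this step lies over that span. For a further step in this class, the reaction energy at ωB97M-V/def2-TZVP is estimated as the one at B3LYP-D3(BJ)/def2-SVP less 4.8 kcal/mol, allowing 1.2 kcal/mol (how far that span reaches from its median); it is the shift's spread that the margin measures: how near either level comes to the true value is another matter. Applied to this step, the rule turns -7.6 kcal/mol into -12.4 kcal/mol (less 4.8 kcal/mol), where ωB97M-V/def2-TZVP gives -11.3 kcal/mol, a gap of 1.1 kcal/mol, inside the margin; the rule aside, 3.7 kcal/mol separates the value at B3LYP-D3(BJ)/def2-SVP from the value at ωB97M-V/def2-TZVP; a step beyond the span's end nearer the median can still lie inside the margin, which is the span's longer side.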